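How does this nitrone join the alkene, and how high is the climb on the way to the ring?

Let us begin at the reactant end of the path, where every bond stands as drawn on the left of this scheme: `C=CC[N+:9](=[CH2:8])[O-:5].CN(C)[CH:7]=[CH2:4]>>C=CC[N:9]1[CH2:8][C@@H:7](N(C)C)[CH2:4][O:5]1`. The step drawn here, read from left to right, is a 1,3-dipolar cycloaddition of a nitrone to an alkene.

Read the left side atom by atom. In the nitrone, N9 bears a formal positive charge and holds three groups: C8 through a double bond, O5 with its formal negative charge, and an allyl group. C8 is a methylene end. In the other partner, C7 carries the dimethylamino group and a double bond to C4, which is again a methylene end.

Now read the right side. There is a ring of five atoms, running N9, C8, C7, C4, O5. On this side N9 and O5 carry no formal charge. The chain C8, N9, O5 has two ends, C8 and O5, and the alkene has two ends, C7 and C4. Two bonds form, C8-C7 and O5-C4, and these close the ring. C8-N9 drops to a single bond, and C7-C4 drops to a single bond. The dimethylamino group stays on C7, which is now a stereocentre, and the allyl group stays on N9. The transition state is endo, with the dimethylamino group as the reference group.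

For the path, here the level is B3LYP-D3(BJ)/def2-SVP in the gas phase, energies are told in electronic energy and a barrier is measured from the complex of the two partners, save where something else is named. For the bonds, by bond order is meant the Wiberg bond order in the IAO basis, by charge the IAO charge.

The atoms to watch are C8 with C7, and O5 with C4. In the calculation, 1% into the stretch of the path in which the bonds change, the electronic energy at B3LYP-D3(BJ)/def2-SVP in the gas phase stands at 9.4 kcal/mol above the complex of the two partners; C8-C7 is 2.74 Å long (bond order 0.05), O5-C4 is 2.58 Å long (0.05).

Where does the transition state lie? The transition state lies at 52% of the stretch of the path in which the bonds change.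

How high does it stand? The calculation arrives at a 21.5 kcal/mol barrier in electronic energy above the complex of the two partners at B3LYP-D3(BJ)/def2-SVP in the gas phase. Beside it stands a 23.4 kcal/mol barrier in electronic energy above the complex of the two partners at ωB97M-V/def2-TZVP//B3LYP-D3(BJ)/def2-SVP in the gas phase.

How far have the two forming bonds come at that saddle point? At the transition state the two forming bonds stand, on average, at 41% of their change in bond order; under 40% counts as early and over 60% as late, so it is central; the per cent of the stretch measures something else, the place on the way.

The path runs in one stage.

Look once more at C8-C7 and O5-C4: 96% into the stretch of the path in which the bonds change, the electronic energy at B3LYP-D3(BJ)/def2-SVP in the gas phase stands at 7.1 kcal/mol below the complex of the two partners; C8-C7 is 1.64 Å long (bond order 0.92), O5-C4 is 1.61 Å long (0.86).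

At 96% of that stretch the path is not yet at its end: the energy there lies 9.6 kcal/mol above the minimum at the product end of the path. The step as a whole comes out at a -16.7 kcal/mol reaction energy in electronic energy between the minima at the two ends of the path at B3LYP-D3(BJ)/def2-SVP in the gas phase.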